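Groups first, reading off `C[C:2]#[N+:7][C-:9](c1cc(F)cc(F)c1)/[CH:8]=[C:4](/C)[CH3:5]>>C/[CH:2]=[N:7]/[C:9](c1cc(F)cc(F)c1)=[CH:8]\[C:4](C)=[CH2:5]`: C2 is the nitrile carbon, with a methyl group on it and N7 next to it; N7 carries the formal plus charge and C9 the formal minus. C9 also bears a phenyl ring with two fluorines and is joined to C8, a vinyl carbon with one hydrogen. C4, the far vinyl carbon, holds two methyl groups, and one of them is C5, whose hydrogen H5 is the atom that travels. Counting along the chain C5, C4, C8, C9, N7, C2 gives six atoms, with H5 going from one end to the other. One bond breaks and one forms: H5-C5 breaks and H5-C2 forms. In the drawn product, C5-C4 rises to a double bond, C4-C8 drops to a single bond and C8-C9 rises to a double bond. C2 ends up holding the former H5 and its methyl group, with a double bond to N7.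

As drawn, from left to right, this step is a [1,6] shift of hydrogen from a methyl group, cis to the dipole on the far carbon of the vinyl group, to the nitrile carbon of a C-vinyl nitrile ylide, giving a 2-azatriene.

The saddle point and the minima on both sides were optimised at B3LYP-D3(BJ)/def2-SVP, and each other level here is a single point on those geometries. Two questions for later me. How high is the barrier at the level of the optimisation? And how far does the number differ at each of the other levels, for the barrier and for the reaction energy?

The setting, unless another is named: electronic energy, B3LYP-D3(BJ)/def2-SVP, the gas phase, with a barrier measured from the reactant at its lowest located minimum.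

Start at home: the calculation gives a 10.9 kcal/mol barrier at B3LYP-D3(BJ)/def2-SVP in the gas phase, in electronic energy, above the reactant at its lowest located minimum. For the step as a whole, the energy change is a -18.1 kcal/mol reaction energy at B3LYP-D3(BJ)/def2-SVP in the gas phase, in electronic energy, between the reactant and the product, each at its lowest located minimum.

Next, one functional kept and the basis set changed. This single point gives a 12.3 kcal/mol barrier at B3LYP-D3(BJ)/def2-TZVP//B3LYP-D3(BJ)/def2-SVP in the gas phase, in electronic energy, above the reactant at its lowest located minimum. Going from B3LYP-D3(BJ)/def2-SVP to B3LYP-D3(BJ)/def2-TZVP//B3LYP-D3(BJ)/def2-SVP, in electronic energy in the gas phase, raises the barrier, counted from the reactant at its lowest located minimum, by 1.4 kcal/mol. Its reaction energy comes out as a -18.9 kcal/mol reaction energy at B3LYP-D3(BJ)/def2-TZVP//B3LYP-D3(BJ)/def2-SVP in the gas phase, in electronic energy, between the reactant and the product, each at its lowest located minimum.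

Now another functional, which comes with two basis sets, beginning with M06-2X/6-31G(d). Here the saddle point sits at a 13.6 kcal/mol barrier at M06-2X/6-31G(d)//B3LYP-D3(BJ)/def2-SVP in the gas phase, in electronic energy, above the reactant at its lowest located minimum. Going from B3LYP-D3(BJ)/def2-SVP to M06-2X/6-31G(d)//B3LYP-D3(BJ)/def2-SVP, in electronic energy in the gas phase, raises the barrier, counted from the reactant at its lowest located minimum, by 2.7 kcal/mol. The step itself comes to a -21.6 kcal/mol reaction energy at M06-2X/6-31G(d)//B3LYP-D3(BJ)/def2-SVP in the gas phase, in electronic energy, between the reactant and the product, each at its lowest located minimum.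

The second of that pair is M06-2X/6-311+G(d,p). On the same structures the calculation has a 14.6 kcal/mol barrier at M06-2X/6-311+G(d,p)//B3LYP-D3(BJ)/def2-SVP in the gas phase, in electronic energy, above the reactant at its lowest located minimum. Going from B3LYP-D3(BJ)/def2-SVP to M06-2X/6-311+G(d,p)//B3LYP-D3(BJ)/def2-SVP, in electronic energy in the gas phase, raises the barrier, counted from the reactant at its lowest located minimum, by 3.7 kcal/mol. For the step, that leaves a -21.4 kcal/mol reaction energy at M06-2X/6-311+G(d,p)//B3LYP-D3(BJ)/def2-SVP in the gas phase, in electronic energy, between the reactant and the product, each at its lowest located minimum.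

One functional remains, with one basis set, ωB97X-D/6-311+G(d,p). Its single point yields a 13.1 kcal/mol barrier at ωB97X-D/6-311+G(d,p)//B3LYP-D3(BJ)/def2-SVP in the gas phase, in electronic energy, above the reactant at its lowest located minimum. Going from B3LYP-D3(BJ)/def2-SVP to ωB97X-D/6-311+G(d,p)//B3LYP-D3(BJ)/def2-SVP, in electronic energy in the gas phase, raises the barrier, counted from the reactant at its lowest located minimum, by 2.2 kcal/mol. Last entry for these notes: a -21.3 kcal/mol reaction energy at ωB97X-D/6-311+G(d,p)//B3LYP-D3(BJ)/def2-SVP in the gas phase, in electronic energy, between the reactant and the product, each at its lowest located minimum.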